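Exam question: for the step `COC[N:2]=[N+:6]=[N-:7].Fc1cc(F)cc([C:8]#[CH:5])c1>>COC[n:2]1[n:6][n:7][c:8](-c2cc(F)cc(F)c2)[cH:5]1`, follow the path from the reactant end to the product end and state where the transition state lies and how high the barrier is.

Answer. Start with the two molecules as drawn. In `COC[N:2]=[N+:6]=[N-:7]` the azide chain runs N2, N6, N7. N2 carries a methylene carbon, and that carbon bears a methoxy group. N6, in the middle of the chain, has the formal positive charge, and N7, at the free end, has the formal negative charge. In `[CH:5]#[C:8]c1cc(F)cc(F)c1` a triple bond joins two different carbons. C5 is the terminal carbon and bears one hydrogen. C8 bears a phenyl ring with two fluorine atoms, each meta to the alkyne carbon.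

Now compare the drawn product, `COC[n:2]1[cH:5][c:8](-c2cc(F)cc(F)c2)[n:7][n:6]1`. It holds a ring of five atoms. That ring runs N2, N6, N7, C8, C5 and back to N2. Two bonds form: N2-C5 joins the substituted end of the azide to the terminal alkyne carbon, and N7-C8 joins the free end of the azide to the carbon that bears the fluorinated ring. N6 takes up no new bond. No drawn bond breaks: N2-N6, N6-N7 and C5-C8 stay in the ring as links between neighbours. N2 keeps its methoxy-bearing chain, C8 keeps the fluorinated ring and C5 keeps its hydrogen.

As drawn, from left to right, this step is a 1,3-dipolar cycloaddition of an azide to an alkyne.

Two conventions apply to the numbers. What follows is electronic energy at B3LYP-D3(BJ)/def2-SVP in the gas phase, with each barrier counted from the complex of the two partners, wherever nothing else is named. Bond orders are Wiberg bond orders in the IAO basis.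

Where does the transition state lie? The transition state is reached at 31% of the stretch of the path in which the bonds change. At that point the atoms to look at are N2 and C5 in one new bond, N7 and C8 in the other. Once 31% of the stretch of the path in which the bonds change lies behind, the electronic energy at B3LYP-D3(BJ)/def2-SVP in the gas phase has come to 20.6 kcal/mol above the complex of the two partners; N2-C5 measures 2.13 Å (bond order 0.30), N7-C8 measures 2.27 Å (0.26).

How high is the barrier? The climb comes out as a barrier of 20.6 kcal/mol at B3LYP-D3(BJ)/def2-SVP in the gas phase, in electronic energy, above the complex of the two partners. Beside it stands a barrier of 24.0 kcal/mol at ωB97M-V/def2-TZVP//B3LYP-D3(BJ)/def2-SVP in the gas phase, in electronic energy, above the complex of the two partners.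

How far have the two forming bonds come at the transition state? Early or late is judged here by the bond orders: on average the two forming bonds have come 22% of their way at the transition state (early under 40%, late over 60%), which makes it early; the place on the way, in per cent of the stretch, is a second measure. Along the path the bonds change in one stage.

Then the bonds to look at are N2-C5 and N7-C8 once more. Once 97% of the stretch of the path in which the bonds change lies behind, the electronic energy at B3LYP-D3(BJ)/def2-SVP in the gas phase has come to 47.6 kcal/mol below the complex of the two partners; N2-C5 measures 1.43 Å (bond order 1.18), N7-C8 measures 1.46 Å (1.19).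

The path goes on beyond the point at 97% of that stretch: the energy there is still 19.9 kcal/mol above the minimum at the product end of the path. The whole step has a -67.5 kcal/mol reaction energy at B3LYP-D3(BJ)/def2-SVP in the gas phase, in electronic energy, between the minima at the two ends of the path.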